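The ring of atoms in which the bonds change can be read from the reaction as drawn: `C/[N+:9]([O-:7])=[CH:8]/C1CC1.CCOC[C:2]#[CH:4]>>CCOC[C:2]1=[CH:4][O:7][N:9](C)[C@@H:8]1C1CC1`. Five atoms make up this ring: C8, N9 and O7 belong to the nitrone, C2 and C4 to the alkyne.

The step drawn here, read from left to right, is a 1,3-dipolar cycloaddition of a nitrone to an alkyne.

Which bonds have to change around this ring? Two bonds form: C8-C2 joins the carbon bearing the cyclopropyl ring to the inner alkyne carbon, and O7-C4 joins the oxygen to the terminal alkyne carbon. C8-N9 is a double bond in the nitrone and drops to a single bond in the product. C2-C4 is a triple bond in the alkyne and stands as a double bond in the product. The new five-membered ring holds N9 next to O7, with the methyl group on N9, the cyclopropyl ring on C8 and the ethoxymethyl chain on C2.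

How high is the saddle point on the way to this ring? One saddle point can be quoted with several numbers, all of them correct, and each needs its terms named. What follows is electronic energy at ωB97M-V/def2-TZVP on geometries from B3LYP-D3(BJ)/def2-SVP in the gas phase, with each barrier counted from the separated molecules, wherever nothing else is named. The calculation finds a 14.2 kcal/mol barrier in electronic energy above the separated molecules at ωB97M-V/def2-TZVP//B3LYP-D3(BJ)/def2-SVP in the gas phase.

What becomes of that number when the method changes and the structures stay the same? The barrier in electronic energy above the separated molecules in the gas phase, always with the saddle point and the minima on both sides as optimised at B3LYP-D3(BJ)/def2-SVP, comes to 9.3 kcal/mol at B3LYP-D3(BJ)/def2-SVP, 17.4 kcal/mol at B3LYP/6-31G(d), 13.9 kcal/mol at M06-2X/6-311+G(d,p), 15.7 kcal/mol at M06-2X/def2-TZVP and 14.2 kcal/mol at ωB97M-V/def2-TZVP.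

How far does each level stand from the one that produced the geometries? That reference level has a 9.3 kcal/mol barrier in electronic energy above the separated molecules at B3LYP-D3(BJ)/def2-SVP in the gas phase. Against it, going from B3LYP-D3(BJ)/def2-SVP to B3LYP/6-31G(d)//B3LYP-D3(BJ)/def2-SVP, in electronic energy in the gas phase, raises the barrier, counted from the separated molecules, by 8.1 kcal/mol. Next, going from B3LYP-D3(BJ)/def2-SVP to M06-2X/6-311+G(d,p)//B3LYP-D3(BJ)/def2-SVP, in electronic energy in the gas phase, raises the barrier, counted from the separated molecules, by 4.6 kcal/mol. Then, going from B3LYP-D3(BJ)/def2-SVP to M06-2X/def2-TZVP//B3LYP-D3(BJ)/def2-SVP, in electronic energy in the gas phase, raises the barrier, counted from the separated molecules, by 6.4 kcal/mol.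

What becomes of the barrier when a surrounding medium enters the calculation? Two solvents appear here, each with two continuum models. At B3LYP-D3(BJ)/def2-SVP, in electronic energy, a conductor-like polarizable continuum model of acetonitrile in place of the gas phase raises the barrier, counted from the separated molecules, by 3.6 kcal/mol. With the other model of that solvent, at B3LYP-D3(BJ)/def2-SVP, in electronic energy, the SMD (solvation model based on density) continuum model of acetonitrile in place of the gas phase raises the barrier, counted from the separated molecules, by 3.2 kcal/mol. Turning to the second solvent, at B3LYP-D3(BJ)/def2-SVP, in electronic energy, a conductor-like polarizable continuum model of toluene in place of the gas phase raises the barrier, counted from the separated molecules, by 2.0 kcal/mol. With its other model, at B3LYP-D3(BJ)/def2-SVP, in electronic energy, the SMD (solvation model based on density) continuum model of toluene in place of the gas phase raises the barrier, counted from the separated molecules, by 2.3 kcal/mol.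

Where does the step lead, once the ring is closed?

The step closes with a -42.6 kcal/mol reaction energy in electronic energy between the minima at the two ends of the path at B3LYP-D3(BJ)/def2-SVP in the gas phase.

The calculation also reports a -43.5 kcal/mol reaction energy in electronic energy between the minima at the two ends of the path at ωB97M-V/def2-TZVP//B3LYP-D3(BJ)/def2-SVP in the gas phase.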